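Let us start with what is on the board. The reactant is `CC(C)(O)N=C(N)N`, and with labels it reads `C[C:5](C)([N:3]=[C:8](N)N)[OH:7]`. C5 carries two methyl groups, the hydroxyl oxygen O7 and the nitrogen N3. N3 is doubly bonded to C8, and C8 carries two amino groups. The product is `C[C:5](C)=[N:3][C:8](N)(N)[OH:7]`. The hydroxyl group now sits on C8 beside the two amino groups, and the double bond to N3 stands on the C5 side. So the list of changes is short. C8-O7 forms. C5-O7 breaks. C8-N3 drops to a single bond. C5-N3 rises to a double bond. The reacting atoms C5, N3, C8 and O7 form a ring of four atoms at the transition state.

What would one say from the drawings alone? We have a blind forecast to lean on. The forecaster reasoned that the carbon bearing the two amino groups is polarized enough for the oxygen to start adding there while still attached to its old carbon. It thought that the two methyl groups should steady any positive character on their carbon as the old bond to oxygen weakens, and that the nitrogen between the two carbons could pass electron density across. From this it expected the new bond to oxygen to change before the old one. The forecaster argued that both bonds to oxygen would be partly present in the four-membered ring and that the overall energy change should be small, so the transition state should be central. It expected a costly shift, since four-centre migrations of a heavy atom should be expensive and the gas phase would offer no help with charge separation. The forecaster thought that the push of the amino nitrogens and the pull of the methyl-bearing carbon would take something off that cost. It also expected a single continuous passage over one transition state.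

Now we walk the path. Two conventions before anything else: what follows is electronic energy at B3LYP-D3(BJ)/def2-SVP in the gas phase wherever nothing else is named, with each barrier counted from the minimum at the reactant end of the path. Also, the bond orders are of Wiberg's kind, in the IAO basis.

We look at the oxygen and its two carbons near the reactant end: at 23% of the stretch of the path in which the bonds change the electronic energy at B3LYP-D3(BJ)/def2-SVP in the gas phase is 54.0 kcal/mol above the minimum at the reactant end of the path, with C8-O7 at 2.37 Å (bond order 0.07), C5-O7 at 1.90 Å (0.60). Where does the top lie? In the calculation the transition state lies at 46% of the stretch of the path in which the bonds change. The climb itself comes out as a barrier in electronic energy above the minimum at the reactant end of the path at B3LYP-D3(BJ)/def2-SVP in the gas phase that comes to 63.4 kcal/mol. Beside it we write a barrier in electronic energy above the minimum at the reactant end of the path at ωB97M-V/def2-TZVP//B3LYP-D3(BJ)/def2-SVP in the gas phase that comes to 64.7 kcal/mol. On the height, then, the blind forecast of 40.0 kcal/mol for the barrier in electronic energy above the minimum at the reactant end of the path at B3LYP-D3(BJ)/def2-SVP in the gas phase lies 23.4 kcal/mol under the calculated value.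

Next we ask where the oxygen stands close to the product end of the stretch, and the computed path has this: at 97% of the stretch of the path in which the bonds change the electronic energy at B3LYP-D3(BJ)/def2-SVP in the gas phase is 35.6 kcal/mol above the minimum at the reactant end of the path, with C8-O7 at 1.55 Å (bond order 0.80), C5-O7 at 2.53 Å (0.02).

That leaves three questions on the board. The blind forecast that the transition state would be central holds: judged by how far the bond changes have come, the transition state is central. As for the number of stages, the forecast that the path would run in one stage holds: the path runs in one stage. The sequence of the two bonds to oxygen: the forecast that C8-O7 would change before C5-O7 along the path has the numbers leaning against it: they put the breaking of C5-O7 ahead, though not by enough on every measure for a firm call.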